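Question: how high is the barrier of the step `Br/[CH:4]=[CH:5]/[CH:6]=[CH2:1].COc1ccccc1[CH:2]=[O:7]>>COc1ccccc1[C@@H:2]1[CH2:1][CH:6]=[CH:5][C@@H:4](Br)[O:7]1`, and how does that number vary with level of theory and medium?

In the diene, C4 carries the bromine and C1 is a methylene end. In the aldehyde, C2 carries an aryl ring with a methoxy group ortho to the carbonyl, and C2 is double-bonded to O7. The step drawn here, read from left to right, is a hetero-Diels-Alder reaction of a diene with a heterodienophile. Two bonds form, C1-C2 and C4-O7, and they close a six-membered ring with O7 between C2 and C4. C2-O7, C1-C6 and C4-C5 drop to single bonds and C6-C5 rises to a double bond. The path treated here is the exo one.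

From the structures, one would expect a carbonyl group to be a poor partner for a diene with no catalyst present. The forecaster reasoned that the methoxyphenyl group should make the carbonyl even less electrophilic. It reasoned that the bromine would bring no strong match either. The forecaster concluded that the transition state should lie high for a cycloaddition.

For the energy of the whole step, the forecaster reasoned that pi bonds would be traded for sigma bonds. It expected the strong carbonyl pi bond and the conjugation with the aryl ring to be costly losses. The new carbon-oxygen bond on the bromine-bearing carbon was mistakenly thought to be somewhat weakened, whereas the anomeric effect in an alpha-bromo ether strengthens that bond. On the forecaster's reasoning, the step should then be clearly exothermic, though less so than an all-carbon cycloaddition.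

Now the answer, for which energies are given in electronic energy at ωB97M-V/def2-TZVP//B3LYP-D3(BJ)/def2-SVP in the gas phase and a barrier is counted from the separated molecules, unless something else is named. The climb to the saddle point comes out as a barrier of 26.0 kcal/mol above the separated molecules, in electronic energy at ωB97M-V/def2-TZVP//B3LYP-D3(BJ)/def2-SVP in the gas phase. The blind forecast of 25.0 kcal/mol for the barrier in electronic energy above the separated molecules at ωB97M-V/def2-TZVP//B3LYP-D3(BJ)/def2-SVP in the gas phase turned out 1.0 kcal/mol too low, which counts as a hit.

Turning to the level of theory, keeping the structures of the saddle point and of the minima on both sides as B3LYP-D3(BJ)/def2-SVP gave them, the barrier in electronic energy above the separated molecules in the gas phase is 21.6 kcal/mol at B3LYP-D3(BJ)/def2-SVP, 26.1 kcal/mol at M06-2X/def2-TZVP, 19.4 kcal/mol at PBE0-D3(BJ)/def2-SVP, 21.6 kcal/mol at PBE0-D3(BJ)/def2-TZVP and 26.0 kcal/mol at ωB97M-V/def2-TZVP. The first comparison with the geometry's own level is this: with B3LYP-D3(BJ)/def2-SVP as the reference, M06-2X/def2-TZVP//B3LYP-D3(BJ)/def2-SVP gives a barrier, counted from the separated molecules, that is 4.5 kcal/mol higher, in electronic energy in the gas phase. The second runs the other way: with B3LYP-D3(BJ)/def2-SVP as the reference, PBE0-D3(BJ)/def2-SVP//B3LYP-D3(BJ)/def2-SVP gives a barrier, counted from the separated molecules, that is 2.2 kcal/mol lower, in electronic energy in the gas phase. For the third, from B3LYP-D3(BJ)/def2-SVP to PBE0-D3(BJ)/def2-TZVP//B3LYP-D3(BJ)/def2-SVP the barrier, counted from the separated molecules, moves by 0.0 kcal/mol: the two values count as about the same; both barriers are in electronic energy in the gas phase.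

The medium comes last. The barrier, counted from the separated molecules, rises by 1.6 kcal/mol on the way from the gas phase into a conductor-like polarizable continuum model of acetonitrile, at B3LYP-D3(BJ)/def2-SVP, in electronic energy. The second solvent comes in two models. The barrier, counted from the separated molecules, moves by 0.9 kcal/mol on the way from the gas phase into a conductor-like polarizable continuum model of toluene, at B3LYP-D3(BJ)/def2-SVP, in electronic energy: the two values count as about the same. The barrier, counted from the separated molecules, rises by 1.1 kcal/mol on the way from the gas phase into the SMD (solvation model based on density) continuum model of toluene, at B3LYP-D3(BJ)/def2-SVP, in electronic energy.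

What remains is where the step leads. The path has a reaction energy that comes to -27.5 kcal/mol between the minima at the two ends of the path, in electronic energy at ωB97M-V/def2-TZVP//B3LYP-D3(BJ)/def2-SVP in the gas phase. The geometry level has a reaction energy that comes to -25.4 kcal/mol between the minima at the two ends of the path, in electronic energy at B3LYP-D3(BJ)/def2-SVP in the gas phase. The free molecules have a reaction energy that comes to -30.9 kcal/mol between the separate, relaxed molecules of the two sides, in electronic energy at ωB97M-V/def2-TZVP//B3LYP-D3(BJ)/def2-SVP in the gas phase. The blind forecast of -19.0 kcal/mol for the reaction energy in electronic energy between the separate, relaxed molecules of the two sides at ωB97M-V/def2-TZVP//B3LYP-D3(BJ)/def2-SVP in the gas phase turned out 11.9 kcal/mol too high.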